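Which bonds have to be made and broken in `O=[C:11]1[O:2][C@@H:3]2[CH:8]=[CH:4][C@@:10]1(C(F)(F)F)[CH:1]=[C:9]2Br>>O=[C:11]=[O:2].FC(F)(F)[c:10]1[cH:4][cH:8][cH:3][c:9](Br)[cH:1]1`? You break two of them, C10-C11 and C3-O2, and the drawing marks none as made. The step drawn here, read from left to right, is a retro-Diels-Alder loss of carbon dioxide from the bicyclic adduct of a 2-pyrone and an alkyne. What does the reactant look like? Picture two bridgehead carbons, C3 and C10, joined by three bridges of two atoms each. The first bridge is the lactone link: C11 carries a carbonyl oxygen and is bonded to C10, while O2 ties C11 to C3. The second bridge is the double bond between C4 and C8, with C4 on C10 and C8 on C3. The third is the double bond between C1 and C9, with C1 on C10 and C9 on C3. Bromine sits on C9, the trifluoromethyl group on C10, and a hydrogen on C3. What do you get on the right? The lactone bridge departs as carbon dioxide, where O2-C11 rises to a double bond and C11 bears two oxygens and nothing else. The six-membered carbon ring through C10, C4, C8, C3, C9 and C1 is now a benzene ring, with C10 and C9 each bearing one substituent.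

Geometries from B3LYP-D3(BJ)/def2-SVP; on them electronic energies in the gas phase, barriers from the reactant at its lowest located minimum. This step's barrier reads 20.6 kcal/mol at M06-2X/def2-TZVP and 20.3 kcal/mol at ωB97M-V/def2-TZVP, a move by -0.3 kcal/mol. In its class, 357 steps computed alike, the same change comes to -0.4 kcal/mol in the median and to between -0.7 kcal/mol and -0.1 kcal/mol in eight of ten: this step lies inside that span. A next step of this class computed alike: its barrier at M06-2X/def2-TZVP plus the class's median, give or take 0.3 kcal/mol, is what to expect at ωB97M-V/def2-TZVP: it held in eight of ten or more of these steps. Taken as it is, this step's barrier at M06-2X/def2-TZVP misses the one at ωB97M-V/def2-TZVP by 0.3 kcal/mol; with the median added it reads 20.2 kcal/mol and misses by 0.1 kcal/mol: within the allowance. This step is one of the 357 steps counted.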